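Student: What happens in `C/[N:2]=[N+:4](\C)[N-:3]c1ccccc1F.Br[C:1]#[CH:6]>>C[N:2]1[N:4](C)[N:3](c2ccccc2F)[CH:6]=[C:1]1Br`, and how high is the barrier?

Tutor: Start with the bonds that have to be made, N2-C1 and N3-C6. No pair of atoms comes apart entirely. N2-N4 drops to a single bond, and C1-C6 goes from a triple bond to a double bond. N4-N3 is drawn as a single bond on both sides.

Now look at what carries those atoms. The partner `C/[N:2]=[N+:4](\C)[N-:3]c1ccccc1F` is a chain of three nitrogens. N4 stands in the middle, with a methyl group and the formal positive charge. N2 stands at one end, with a methyl group and the double bond to N4. N3 stands at the other end, with the formal negative charge and a phenyl ring whose fluorine is ortho to N3. The other partner, `[CH:6]#[C:1]Br`, is an alkyne of two carbons: C1 bears the bromine and C6 bears the hydrogen.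

Each end of the nitrogen chain meets one alkyne carbon: N2 meets the bromine-bearing C1, and N3 meets the hydrogen-bearing C6. At the saddle point the reacting atoms form a ring of five atoms, with N2-C1 and N3-C6 both forming in the same step. The product `C[N:2]1[C:1](Br)=[CH:6][N:3](c2ccccc2F)[N:4]1C` has a five-membered ring that reads N2, N4, N3, C6, C1 and back to N2. It has no formal charges. Each nitrogen now has three single bonds: N2 to its methyl group, N4 and C1; N4 to its methyl group, N2 and N3; N3 to the fluorophenyl ring, N4 and C6. The one double bond of the ring is C1-C6.

So how high is the pass on the way to that ring?

No structure was relaxed in a solvent: each number there rests on single points at the gas-phase geometries and is set against the gas phase; energies are electronic, at B3LYP-D3(BJ)/def2-SVP, the barrier counted from the complex of the two partners; 0.5 kcal/mol or less counts as about the same.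

For this step the calculation finds a barrier of 17.1 kcal/mol in the gas phase.

Acetonitrile raises the barrier by 0.6 kcal/mol in the conductor-like model and lowers it by 0.6 kcal/mol in SMD.

Toluene raises the barrier by 0.3 kcal/mol in the conductor-like model and lowers it by 0.7 kcal/mol in SMD: the first counts as about the same as in the gas phase.

In the conductor-like model the barrier comes out about the same in acetonitrile and in toluene: 0.3 kcal/mol apart.

The charges are IAO charges.

The labelled atoms are the chain nitrogens N2, N4 and N3 and the alkyne carbons C1 and C6, where N2-C1 and N3-C6 form, N2-N4 drops to a single bond and C1-C6 goes from a triple bond to a double bond.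

The labelled atoms bear 0.24 e less charge, whatever its sign, at the transition state than at the reactant end of the path.

Of every 100 steps computed alike whose labelled atoms bear over 0.10 e less charge, signs aside, at the transition state, acetonitrile in the conductor-like model lowers the barrier in 31, leaves it about the same in 35 and raises it in 34: this step is one of the 34 with the higher barrier; in SMD acetonitrile lowers this step's barrier.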